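The reaction `[CH2:9]=[CH:2][CH:5]=[CH2:1].c1coc(C[CH:4]=[O:3])c1>>c1coc(C[C@@H:4]2[CH2:9][CH:2]=[CH:5][CH2:1][O:3]2)c1` joins butadiene, `[CH2:9]=[CH:2][CH:5]=[CH2:1]`, to the aldehyde `[O:3]=[CH:4]Cc1ccco1`. In the hydrogen member the diene ends C9 and C1 are plain methylene ends, C4 is the carbonyl carbon bearing a furylmethyl group, and O3 is the carbonyl oxygen. Two bonds form, C9-C4 and C1-O3, and the product `[CH:5]1=[CH:2][CH2:9][C@@H:4](Cc2ccco2)[O:3][CH2:1]1` holds a ring of six atoms. C2-C5 rises to a double bond, C9-C2 drops to a single bond, C5-C1 drops to a single bond and C4-O3 drops to a single bond. The chloro member starts from `[CH2:9]=[CH:2]/[CH:5]=[CH:1]/Cl` and the same aldehyde, with a chlorine atom on C1. The change sits on an atom that gains a bond, the carbon that closes onto O3. In its product, `Cl[C@H:1]1[CH:5]=[CH:2][CH2:9][C@@H:4](Cc2ccco2)[O:3]1`, the chlorine atom and O3 are both bonded to C1.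

From the structures alone, one would expect two effects of the chlorine atom. The forecaster reasoned that chlorine would pull electron density by induction and make the diene a slightly poorer donor. That pull alone should raise the barrier. The forecaster argued that lone pairs on chlorine could be pushed into C1. C1 was expected to carry the charge deficit of the transition state. The forecaster judged this benefit to be larger than the inductive cost. The forecaster concluded that the chloro member would have the lower barrier and guessed the size of the gap.

Unless something else is named, an energy here is an electronic energy at ωB97M-V/def2-TZVP on geometries from B3LYP-D3(BJ)/def2-SVP in the gas phase and a barrier is counted from the separated molecules. The blind forecast that the chloro member would have the lower barrier holds: the barrier in electronic energy above the separated molecules at ωB97M-V/def2-TZVP//B3LYP-D3(BJ)/def2-SVP in the gas phase for the chloro member, 22.0 kcal/mol, is lower than that for the hydrogen member, 23.2 kcal/mol. On the size of that gap, the blind forecast of 1.5 kcal/mol for the gap by which the chloro member would lie below the other, both barriers taken in electronic energy above the separated molecules at ωB97M-V/def2-TZVP//B3LYP-D3(BJ)/def2-SVP in the gas phase, came out 0.3 kcal/mol too large, which counts as a hit. In the calculation, the barrier in electronic energy above the separated molecules at ωB97M-V/def2-TZVP//B3LYP-D3(BJ)/def2-SVP in the gas phase of the chloro member lies 1.2 kcal/mol below that of the hydrogen member.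

The next question concerns the bond that closes on the changed carbon. Charges are IAO charges and bond orders are Wiberg bond orders in the IAO basis, at B3LYP-D3(BJ)/def2-SVP. At the changed carbon, the share of its change in bond order that C1-O3 has made at the transition state of the hydrogen member, 36%, is larger than that at the transition state of the chloro member, 26%. The charges at the two ends of this bond are these: the charge on C1 at the transition state of the chloro member, -0.03 e, is more positive than that at the transition state of the hydrogen member, -0.13 e, and the charge on O3 at the transition state of the hydrogen member, -0.45 e, is more positive than that at the transition state of the chloro member, -0.48 e. At the other end of the diene, the two members are about the same in the share of its change in bond order that C9-C4 has made, the charge on C9 and the charge on C4, all at the transition state. At the transition state of the chloro member, C9-C4 is further along than C1-O3. Where the step ends, the reaction energy in electronic energy between the separate, relaxed molecules of the two sides at ωB97M-V/def2-TZVP//B3LYP-D3(BJ)/def2-SVP in the gas phase for the hydrogen member, -29.4 kcal/mol, is higher than that for the chloro member, -32.3 kcal/mol. The geometry level has its own pair of barriers: the barrier in electronic energy above the separated molecules at B3LYP-D3(BJ)/def2-SVP in the gas phase for the hydrogen member, 18.3 kcal/mol, is higher than that for the chloro member, 16.3 kcal/mol.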